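The first thought on seeing the structures would be of a linear three-atom unit facing a carbon-carbon triple bond. The reaction as drawn is `[N-:1]=[N+:5]=[O:4].C[C:6]#[C:8]c1cccc(F)c1>>C[c:6]1[n:1][n:5][o:4][c:8]1-c1cccc(F)c1`. As drawn, from left to right, this step is a 1,3-dipolar cycloaddition of nitrous oxide to an alkyne. Partner A is `[N-:1]=[N+:5]=[O:4]`, which bears N1, O4 and N5, and partner B is `C[C:6]#[C:8]c1cccc(F)c1`, which bears C6 and C8. Partner A is a chain of three atoms with N5 at its centre, and it bears formal charges on N1 and N5. Partner B is an internal alkyne: C6 carries a methyl group, and C8 carries a fluorophenyl ring with the fluorine in the meta position. Two bonds form, O4-C8 and N1-C6, and they close a five-membered ring of C6, N1, N5, O4 and C8. The methyl group stays on C6 and the fluorophenyl ring stays on C8.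

The forecaster judged that nitrous oxide would be a sluggish partner. Its end atoms should be poor nucleophiles and poor electrophiles. With an unactivated alkyne, both molecules should have to distort strongly before the new bonds can develop. The forecaster reasoned that the barrier would reflect this demand. The two forming bonds should differ in length at the saddle point. The forecaster reasoned that N1 would be the more nucleophilic end of the dipole, and that C6 would be the slightly more electron-poor end of the alkyne. N1-C6 should therefore be the shorter bond. O4 should be the weaker end of the dipole, and O4-C8 should be the longer bond. The forecaster judged that the new ring would gain too little to offset the loss of a very stable dipole. The step should then release only a moderate amount of energy, and the saddle point should sit midway along the path.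

In the calculation, the reacting atoms form a ring of five atoms at the transition state. Along the path the bonds change in one stage. The nitrogen side of this ring shows N1-C6 at 2.02 Å at the transition state; the forecast of 2.15 Å for N1-C6 came out 0.13 Å too long, which counts as a hit. O4-C8 at 2.20 Å is the figure for the oxygen side; the forecast of 2.35 Å for O4-C8 came out 0.15 Å too long, which counts as a hit. The closed ring has N1-C6 at 1.38 Å at the product end of the path and O4-C8 at 1.34 Å.

For the bonding along the way, the charges are IAO charges and the bond orders are of Wiberg's kind, in the IAO basis, at B3LYP-D3(BJ)/def2-SVP. The forming bonds are N1-C6 with a bond order of 0.38 at the transition state and O4-C8 with a bond order of 0.25. The bonds inside the partners stand as O4-N5 with a bond order of 1.43, N5-N1 with a bond order of 2.11 and C8-C6 with a bond order of 2.36. N1-C6 has covered 30% of the way to its product bond order, and O4-C8 has covered 22% of the way to its product bond order. On average the two forming bonds stand at 26% of their change in bond order; the blind forecast that the transition state would be central does not hold: the saddle point is early.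

Of the two orbital pairings, the gap from the HOMO of partner B to the LUMO of partner A at B3LYP-D3(BJ)/def2-SVP, 5.9 eV, is smaller than the gap from the HOMO of partner A to the LUMO of partner B at B3LYP-D3(BJ)/def2-SVP, 8.3 eV. Between the two molecules, partner B has given up 0.11 e of charge at the transition state, and partner A has taken up 0.11 e of charge at the transition state.

The energies come next, and unless something else is named, barriers are counted from the complex of the two partners and given in electronic energy, in the gas phase, at ωB97M-V/def2-TZVP//B3LYP-D3(BJ)/def2-SVP. The whole step comes to a -41.7 kcal/mol reaction energy between the minima at the two ends of the path, in electronic energy at ωB97M-V/def2-TZVP//B3LYP-D3(BJ)/def2-SVP in the gas phase. On the cost of reaching the saddle-point geometry, the electronic distortion energy of partner B at B3LYP-D3(BJ)/def2-SVP in the gas phase, 11.9 kcal/mol, is smaller than that of partner A, 29.8 kcal/mol. Set against this stands an electronic interaction energy of -16.9 kcal/mol between the two distorted partners at the transition state at B3LYP-D3(BJ)/def2-SVP in the gas phase. The 29.8 kcal/mol of electronic energy to distort partner A, the 11.9 kcal/mol of electronic energy to distort partner B and the electronic interaction energy of -16.9 kcal/mol between them add up to the barrier of 24.8 kcal/mol in electronic energy above the separated molecules at B3LYP-D3(BJ)/def2-SVP in the gas phase. The computed climb is a barrier that comes to 33.0 kcal/mol above the complex of the two partners, in electronic energy at ωB97M-V/def2-TZVP//B3LYP-D3(BJ)/def2-SVP in the gas phase. The blind forecast of 28.0 kcal/mol for the barrier in electronic energy above the complex of the two partners at ωB97M-V/def2-TZVP//B3LYP-D3(BJ)/def2-SVP in the gas phase came out 5.0 kcal/mol too low.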